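Looking at `C1[C@@H](/C=C/F)O[C@@H]([C@@H]1[OH:7])O.C1N(c2cc[n+:3]([C:8](C(C)C)=O)cc2)CCC1.C(C)(=O)[O-:4]>>O[C@H]1O[C@H](/C=C/F)C[C@H]1[O:7][C:8](C(C)C)=O.C([OH:4])(=O)C.C1CN(c2cc[n:3]cc2)CC1`, the forecaster thought of an activated acyl cation meeting a secondary ring hydroxyl, with the acetate as the base. The forecaster was given the drawings, the changing bonds, the method and the questions, and no number. In kind, the step is an acyl transfer from an acyl pyridinium ion to an alcohol, with a carboxylate taking the proton.

I hold that thought and read the drawing for myself. The substrate has a five-membered ring with one ring oxygen and a fluorovinyl side chain. H7 sits on O7, a hydroxyl oxygen on that ring. C8 is the carbonyl carbon of the isobutyryl group, bonded to N3 of the pyridinium ring. N3 bears the positive charge as drawn, and O4 of the acetate bears the negative one. O7-C8 forms and H7-O4 forms. C8-N3 breaks and O7-H7 breaks. In the products O7 carries the isobutyryl group, O4 carries the former H7, and N3 sits in a neutral pyridine ring.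

Back to the forecast. The forecaster expected one dominant transition state, with O7 adding to C8 as H7 left. It pictured the reactants as a tight ion pair. It reasoned that neutralising the charge should give up part of that electrostatic stabilisation. It thought that the proton transfer and the addition should assist each other. It expected the branched isobutyryl group and the neighbouring hemiacetal carbon to push the barrier up a little. It argued that O7 should become nucleophilic enough only once the proton was largely gone, since an alkoxide would be a far stronger base than the acetate. It expected H7 to sit mostly on O4. It expected the forming O7-C8 bond to be long beside a finished ester single bond and well inside van der Waals contact.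

I fix those expectations and turn to the calculation. The structures and energies were computed with OrbMol v2, a neural network potential. The potential mimics ωB97M-V/def2-TZVPD. A small network taught on like steps at the potential's target DFT level adjusted the electronic energies and left the geometries unchanged. Numbers mean gas-phase electronic energy, measured from the minimum on the reactant side; at the reactant end the molecules form a single complex.

How high is the climb? The computation finds an activation barrier of 10.3 kcal/mol. The blind guess of 13.0 kcal/mol for the barrier turned out 2.7 kcal/mol too high. Next I write down a -6.5 kcal/mol reaction energy, from one end of the path to the other, where the products stay together as one complex. The start is one located arrangement of the partners, in one conformer, which need not be the lowest.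

Now the geometry, and the bonds that break come next. For C8-N3 I have C8-N3 measuring 1.47 Å at the path's reactant end and a C8-N3 distance of 1.55 Å at the transition state. O7-H7 shows an O7-H7 separation of 0.99 Å at the reactant end of the path and an O7-H7 distance of 1.22 Å at the transition state. Bond orders are Wiberg values, from GFN2-xTB. I find a C8-N3 bond order of 0.79 at the saddle point and an O7-H7 bond order of 0.37.

I commit to those and take the new bond at the carbonyl carbon. The geometry holds an O7-C8 distance of 1.83 Å at the saddle point. The forecast of 1.72 Å for O7-C8 lay 0.11 Å too short. I note an O7-C8 bond order of 0.40. Beside that stands an O7-C8 distance of 1.37 Å at the end of the path.

One bond remains, the new one to the proton. I note an H7-O4 bond order of 0.45 at the transition state. The finished bond has H7-O4 measuring 0.98 Å in the path's last minimum. The saddle point itself has H7-O4 at 1.20 Å in the transition structure. The forecast of 1.10 Å for H7-O4 ended up 0.10 Å too short. The electronic energies hold no zero-point energy, and a hydrogen moves in this step. A hydrogen bond that is not drawn joins a hydroxyl hydrogen that stays on its atom to O4 at all three points. At the end of this path the pyridine has left the carbon; a shallow tetrahedral adduct on the way is not ruled out at the reference level.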